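The groups at the reacting atoms can be read off the reaction as drawn, `C[CH:1]=[O:9].C[CH2:3][CH:5]=O>>C[CH:1]([O:9][CH:5]=O)[CH2:3]C`: C1 carries a methyl group and a hydrogen and is double-bonded to O9, while C3 is a methylene carbon with a methyl group on it, next to the aldehyde carbon C5. A class here gathers steps in which the same bonds change; in this step a carbon-carbon bond forms, a carbon-oxygen bond forms, a carbon-carbon bond breaks and a carbon-oxygen double bond becomes a single bond; its fellow members are steps that start from two molecules, from a public data set, recomputed here. Of a structure only the changing bonds, and which of them have an atom in common, decide on membership; 10 non-hydrogen atoms is the largest member's size.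

What are the two molecules? Acetaldehyde, `C[CH:1]=[O:9]`, brings C1 and O9 as its aldehyde group. Propanal, `C[CH2:3][CH:5]=O`, brings an ethyl group, attached through C3, on the aldehyde carbon C5, which bears a hydrogen and a carbonyl oxygen of its own.

Which bonds change, and between which atoms? In propanal, C3-C5 breaks, parting the ethyl group from the aldehyde group. C3-C1 forms, a new carbon-carbon bond at the aldehyde carbon of acetaldehyde. C5-O9 forms, a new carbon-oxygen bond, and C1-O9 drops to a single bond. At the saddle point the atoms C1, O9, C5 and C3 form a ring of four atoms.

What does each reacting atom bear in the product? The product `C[CH2:3][CH:1](C)[O:9][CH:5]=O` is a formate ester, with O9 as the link between C1 and C5. C1 bears a methyl group, a hydrogen, the ethyl group through C3, and O9. C5 bears a hydrogen, a carbonyl oxygen and O9.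

The two barriers told here count from the separated molecules; in this class two molecules meet at the saddle point; all at B3LYP-D3(BJ)/def2-SVP, geometries and harmonic frequencies too, as ideal gases at 298.15 K and 1 atm each. The Gibbs free energy of activation is the electronic barrier plus the changes in zero-point energy and thermal enthalpy, plus the entropy term, which is minus the temperature times the change in entropy. This step's barrier: 63.8 kcal/mol in electronic energy, 77.2 kcal/mol in free energy; the correction is +13.4 kcal/mol. Taken alone the entropy term amounts to +13.3 kcal/mol; joining two freely moving molecules into one unit at the saddle point trades translation and rotation for vibration. Over 72 counted steps of the class: a median correction of +13.2 kcal/mol, +11.1 kcal/mol to +15.2 kcal/mol for four in five; this step's correction lies inside that range. With only the electronic barrier of a further step in hand: add 13.2 kcal/mol, keep 2.1 kcal/mol as margin; at least four of five counted steps lay inside. For this step the sum is 77.0 kcal/mol, the computed barrier 77.2 kcal/mol: a gap of 0.2 kcal/mol, inside the margin.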